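For the step `C[C:3](C[CH2:8][C:2](C)(O)[NH2:6])=[O:9]>>[H]/[N:6]=[C:2](\C)O.C[C:3]1([OH:9])C[CH2:8]1`, which bonds change between the named atoms, and how high is its barrier? The bonds change in a ring of six reacting atoms at the saddle point: C2, C8, C3, O9, H6 and N6. This step is classed by the bonds that change in it: a carbon-carbon bond forms, a hydrogen-oxygen bond forms, a carbon-carbon bond breaks, a hydrogen-nitrogen bond breaks, a carbon-nitrogen single bond becomes a double bond and a carbon-oxygen double bond becomes a single bond; the other members are steps that start from one molecule, taken from a public data set and computed anew, that share this pattern. Membership goes by the changing bonds and by which of them share an atom, not by what else the molecule bears; the largest member has 10 non-hydrogen atoms. The reactant is an open chain of six carbons with a methyl group at each end. At one end, C3 is a ketone carbon, double-bonded to O9 and bearing a methyl group. At the other end, C2 bears a methyl group, a hydroxyl group and an amino group, whose nitrogen N6 carries H6. C8 is a methylene carbon bonded to C2, and one further methylene carbon links C8 to C3. C2-C8 breaks and C8-C3 forms. N6-H6 breaks and O9-H6 forms. C2-N6 rises to a double bond and C3-O9 drops to a single bond. Two molecules result. In `[H]/[N:6]=[C:2](\C)O`, C2 has a double bond to N6, which now carries one hydrogen. In `C[C:3]1([OH:9])C[CH2:8]1`, a three-membered carbon ring is new, made of C3, C8 and the unlabelled methylene carbon, and C3 now bears a hydroxyl group. B3LYP-D3(BJ)/def2-SVP, gas phase, for energies, geometries and harmonic frequencies alike; in this class one molecule passes through the saddle point, and both barriers count from the minimum at the reactant end of the path. At absolute zero the vibrations still hold energy, the zero-point energy; its change up to the saddle point corrects the electronic barrier. For this step the calculation gives 67.7 kcal/mol in electronic energy and 62.7 kcal/mol with zero-point energy: its correction is -5.0 kcal/mol. 53 steps counted for the class: a median correction of -3.3 kcal/mol, four in five between -4.6 kcal/mol and -1.9 kcal/mol; this step's correction lies under that range. With 3.3 kcal/mol taken off, the electronic barrier met the barrier with zero-point energy within 1.4 kcal/mol in at least four of five counted steps; the same serves for a further step of the class. Here: 64.4 kcal/mol with the median correction, 62.7 kcal/mol by the calculation: 1.7 kcal/mol apart, outside the margin.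

How often such an estimate holds was counted on some computed cases of the class; for further cases it may hold less often.

With the geometries unchanged, a better level, ωB97M-V/def2-TZVP, gives this step an electronic barrier of 75.4 kcal/mol.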